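The question: how high is the barrier of the step `COC[C:8]#[N+:2][C-:5](C)[C:7](C)=[O:6]>>COC[c:8]1[n:2][c:5](C)[c:7](C)[o:6]1`, and how far does that number differ from level to level?

C8-O6 is the one bond that forms, and no bond breaks. C7-O6 drops to a single bond and C5-C7 rises to a double bond. C8-N2 is drawn as a triple bond on the left and as a ring bond on the right. The reactant carries a formal positive charge on N2 and a formal negative charge on C5, with a methoxymethyl group on C8 and a methyl group on each of C5 and C7. Its chain runs O6, C7, C5, N2, C8, so joining the two ends of that chain closes a five-membered ring. The product carries no formal charge.

The step drawn here, read from left to right, is a ring closure of a C-acyl nitrile ylide to an oxazole.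

How high is the saddle point on the way to that ring? What is the energy of the whole step? And how far does each of these numbers move when the level changes?

The saddle point and the minima on both sides were optimised at B3LYP-D3(BJ)/def2-SVP, and every other level named below is a single point on those geometries. Unless something else is named, barriers are counted from the reactant at its lowest located minimum and given in electronic energy, in the gas phase, at B3LYP-D3(BJ)/def2-SVP. The ring closure has to pass a 3.3 kcal/mol barrier in electronic energy above the reactant at its lowest located minimum at B3LYP-D3(BJ)/def2-SVP in the gas phase. For the whole step the calculation has a reaction energy that comes to -39.4 kcal/mol in electronic energy between the reactant and the product, each at its lowest located minimum at B3LYP-D3(BJ)/def2-SVP in the gas phase.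

Three other levels remain, taken one after another.

Start with B3LYP/6-31G(d). On those geometries the climb to the saddle point comes out as a 3.0 kcal/mol barrier in electronic energy above the reactant at its lowest located minimum at B3LYP/6-31G(d)//B3LYP-D3(BJ)/def2-SVP in the gas phase. The closure to the ring carries a reaction energy that comes to -41.8 kcal/mol in electronic energy between the reactant and the product, each at its lowest located minimum at B3LYP/6-31G(d)//B3LYP-D3(BJ)/def2-SVP in the gas phase. Set against B3LYP-D3(BJ)/def2-SVP, B3LYP/6-31G(d)//B3LYP-D3(BJ)/def2-SVP moves the barrier, counted from the reactant at its lowest located minimum, by 0.3 kcal/mol: the two values count as about the same; both barriers are in electronic energy in the gas phase.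

What does PBE0-D3(BJ)/def2-SVP give for the same saddle point? The ring closure now meets a 3.1 kcal/mol barrier in electronic energy above the reactant at its lowest located minimum at PBE0-D3(BJ)/def2-SVP//B3LYP-D3(BJ)/def2-SVP in the gas phase. The full step carries a reaction energy that comes to -45.9 kcal/mol in electronic energy between the reactant and the product, each at its lowest located minimum at PBE0-D3(BJ)/def2-SVP//B3LYP-D3(BJ)/def2-SVP in the gas phase. Set against B3LYP-D3(BJ)/def2-SVP, PBE0-D3(BJ)/def2-SVP//B3LYP-D3(BJ)/def2-SVP moves the barrier, counted from the reactant at its lowest located minimum, by 0.2 kcal/mol: the two values count as about the same; both barriers are in electronic energy in the gas phase.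

That leaves ωB97X-D/def2-SVP. Here the climb comes out as a 3.4 kcal/mol barrier in electronic energy above the reactant at its lowest located minimum at ωB97X-D/def2-SVP//B3LYP-D3(BJ)/def2-SVP in the gas phase. For the whole step the calculation has a reaction energy that comes to -46.6 kcal/mol in electronic energy between the reactant and the product, each at its lowest located minimum at ωB97X-D/def2-SVP//B3LYP-D3(BJ)/def2-SVP in the gas phase. Set against B3LYP-D3(BJ)/def2-SVP, ωB97X-D/def2-SVP//B3LYP-D3(BJ)/def2-SVP moves the barrier, counted from the reactant at its lowest located minimum, by 0.1 kcal/mol: the two values count as about the same; both barriers are in electronic energy in the gas phase.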